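Study notes on one step, so I can follow it again later: `CC(=O)OC[S@:6]([CH2:1][CH:8]=[CH2:7])=[N:2]C(C)=O>>CC(=O)OC[S:6][N:2](C(C)=O)[CH2:7][CH:8]=[CH2:1]`.

The forecaster pictured a single cyclic shift in which the allyl group would move from sulfur to nitrogen.

The step drawn here, read from left to right, is a [2,3] rearrangement of an allyl sulfilimine to an N-allyl sulfenamide.

Reading the drawing slowly helps. On the left, S6 carries three things: the allyl chain through C1, a methylene bearing an acetate ester, and N2 by a double bond. N2 carries the acetyl group on both sides. On the right, the allyl chain hangs on N2 through C7, and S6 keeps its methylene and has a single bond to N2. C7 is the terminal alkene carbon of the left-hand structure. The labels make the changes plain: C7-N2 forms and C1-S6 breaks. C8-C1 rises to a double bond, and C7-C8 drops to a single bond.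

Now the forecaster's line of thought, which used the structures alone. The forecaster reasoned that trading the weak carbon-sulfur bond and the sulfur-nitrogen double bond for a normal carbon-nitrogen bond would make the step clearly downhill. A downhill shift of this sort should have its transition state toward the reactant side. The forecaster concluded that the transition state would be early.

For the height of the barrier, the acetyl group came into play. The forecaster argued that this group would blunt the nucleophilicity of nitrogen and push the barrier up compared with an unsubstituted sulfilimine. The same group should also stabilise the anionic character on nitrogen, so the forecaster reasoned that the net effect would be modest. The acetoxymethyl group on sulfur was thought to be a spectator that would slightly weaken C1-S6 and help C1 depart. The unsubstituted alkene end at C7 should offer no resistance to bond formation at nitrogen. The forecaster inferred one figure for the barrier from these effects.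

The geometry came last in that reasoning. The forecaster reasoned that the breaking bond to sulfur would be clearly stretched beyond its normal length. The forming C7-N2 bond should still be long, appreciably beyond a normal single bond.

Now the calculation. Convention for everything that comes next: energies are given in electronic energy at ωB97M-V/def2-TZVP//B3LYP-D3(BJ)/def2-SVP in the gas phase, unless something else is named, and a barrier is counted from the reactant at its lowest located minimum.

What does the whole step release or cost? The computed step carries a -24.9 kcal/mol reaction energy in electronic energy between the separate, relaxed molecules of the two sides at ωB97M-V/def2-TZVP//B3LYP-D3(BJ)/def2-SVP in the gas phase.

How high is the climb on the way there? The calculation gives a barrier in electronic energy above the reactant at its lowest located minimum at ωB97M-V/def2-TZVP//B3LYP-D3(BJ)/def2-SVP in the gas phase that comes to 22.4 kcal/mol. The blind forecast of 23.0 kcal/mol for the barrier in electronic energy above the reactant at its lowest located minimum at ωB97M-V/def2-TZVP//B3LYP-D3(BJ)/def2-SVP in the gas phase came out 0.6 kcal/mol too high, which counts as a hit.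

The optimised structure at the top of that climb has a single imaginary frequency of 253i cm-1. Of the stretching of the two forming and breaking bonds in the imaginary mode, C7-N2 makes up 50%.

How far apart are the reacting atoms at that point? Start on the sulfur side. The breaking bond starts with a C1-S6 distance of 1.85 Å at the reactant end of the path and stands at a C1-S6 distance of 2.33 Å at the transition state. The forecast of 2.35 Å for C1-S6 came out 0.02 Å too long, which counts as a hit.

Then the nitrogen side. The new bond ends with a C7-N2 distance of 1.47 Å at the product end of the path, and the saddle structure has a C7-N2 distance of 2.37 Å at the transition state. The forecast of 2.15 Å for C7-N2 came out 0.22 Å too short.

Distances alone leave open how much bonding is there, so bond orders and charges come next. For these, charges are IAO charges and bond orders are Wiberg bond orders in the IAO basis, at B3LYP-D3(BJ)/def2-SVP.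

The two bonds being made and broken show a C7-N2 bond order of 0.23 at the transition state and a C1-S6 bond order of 0.47. Within the allyl chain, the computed structure has a C8-C1 bond order of 1.36 and a C7-C8 bond order of 1.60.

Where does the charge sit along the way? Sulfur enters as S6 with a charge of 0.83 e at the reactant end of the path and stands as S6 with a charge of 0.59 e at the transition state. Nitrogen enters as N2 with a charge of -0.68 e at the reactant end of the path and stands as N2 with a charge of -0.57 e at the transition state. The allyl carbon on the sulfur side enters as C1 with a charge of -0.34 e at the reactant end of the path and stands as C1 with a charge of -0.26 e at the transition state. The allyl carbon on the nitrogen side enters as C7 with a charge of -0.25 e at the reactant end of the path and stands as C7 with a charge of -0.21 e at the transition state.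

Last question for these notes: how far along the path is this structure? Along the path the bonds change in one stage. Along the path C7-N2 lags behind C1-S6. In numbers, C7-N2 stands at 23% of its change in bond order at the transition state, and C1-S6 stands at 49% of its change in bond order. The calculation also gives a synchronicity of 0.64 at the transition state. On average the two forming and breaking bonds stand at 36% of their change in bond order at the transition state. The blind forecast that the transition state would be early holds: the transition state is early.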